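What sits at the reacting atoms of this reaction, `[H]/[N:9]=[C:8](\C)N(N)[CH2:4][CH2:5][OH:3]>>C[C:8]1([NH2:9])N(N)[CH2:4]1.[O:3]=[CH2:5]`? C8 carries a methyl group and is doubly bonded to N9, which bears one hydrogen of its own. C8 is also joined to a nitrogen that bears an amino group. That same nitrogen holds a two-carbon chain: C4 is the methylene next to it, C5 is the methylene next to the hydroxyl oxygen O3, and H3 is the hydrogen on O3. A carbon-carbon bond forms, a hydrogen-nitrogen bond forms, a carbon-carbon bond breaks, a hydrogen-oxygen bond breaks, a carbon-oxygen single bond becomes a double bond and a carbon-nitrogen double bond becomes a single bond: this step and the other members of its class, steps that start from one molecule, taken from a public data set and computed anew, share this pattern of bonds. For the class it counts which bonds change and which of them share an atom, nothing else in the molecule; no member has more than 10 non-hydrogen atoms.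

You start from one molecule, an amidine, and you finish with two. Which bonds change, then? At the hydroxyl end, O3-H3 breaks and N9-H3 forms, and the former H3 now sits on N9. C8-N9 drops to a single bond. C4-C5 breaks, which cuts the two-carbon chain apart, and C5-O3 rises to a double bond. C4-C8 forms. How do the reacting atoms stand at the saddle point? C4, C5, O3, H3, N9 and C8 form a ring of six atoms. And what is new in the products? One product has a three-membered ring of C8, C4 and the nitrogen with the amino group, and C8 now bears the methyl group and an amino group built on N9 with its two hydrogens. The other product is formaldehyde, from C5 and O3.

The two barriers are taken from the minimum at the reactant end of the path; one level serves throughout, B3LYP-D3(BJ)/def2-SVP, for geometries and harmonic frequencies too; free energies are for an ideal gas at 1 atm, 298.15 K; in this class one molecule passes through the saddle point. Three terms lead from the electronic barrier to the free energy of activation: zero-point energy, thermal enthalpy, and minus the temperature times the entropy, each as a change. -2.8 kcal/mol: that is the correction of this step, whose barrier is 69.5 kcal/mol in electronic energy and 66.7 kcal/mol in free energy. The class is counted over 30 steps: their median correction is -2.8 kcal/mol, and four in five of them fall between -4.2 kcal/mol and -1.8 kcal/mol; the step told here lies inside that range. A margin of 1.4 kcal/mol around the electronic barrier less 2.8 kcal/mol took in at least four in five of these steps: keep it for a further step. On this step the rule predicts 66.7 kcal/mol, the calculation finds 66.7 kcal/mol, 0.0 kcal/mol away, inside the margin.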